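Which bonds change in the step `N#Cc1ccc([C:6](=[CH2:4])[N-:7][N+:2]#[C:3]c2ccccc2)cc1>>N#Cc1ccc([C:6]2=[N:7][N:2]=[C:3](c3ccccc3)[CH2:4]2)cc1`, and what can be said of its barrier and of the barrier of a next step of its class?

As drawn, the reactant carries a phenyl group on C3 and, on C6, a second benzene ring with a cyano group in the para position. C6 also bears the methylene end C4, joined to it by a double bond, and it is bonded to N7. As drawn, from left to right, this step is a 1,5-electrocyclisation of an N-vinyl nitrile imine.

The reactant `[CH2:4]=[C:6]([N-:7][N+:2]#[C:3]c1ccccc1)c1ccc(C#N)cc1` holds an open chain of five reacting atoms in the sequence C4, C6, N7, N2, C3. N7 carries a formal negative charge and N2 a formal positive charge, and N2 is joined to C3 by a triple bond. The two nitrogens are joined by a single bond on both sides of the arrow. The cyano group and both benzene rings stand outside the chain and are drawn unchanged.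

The two ends of the chain, C3 and C4, are the atoms that meet: C3-C4 forms, and it is the one new bond as drawn. No bond breaks. The three other changes are changes of order along the chain. C6-C4 drops to a single bond. N7-C6 rises to a double bond. C3-N2 is a triple bond in the reactant and a double bond in the product. The formal charges on N7 and N2 are gone.

The product `N#Cc1ccc([C:6]2=[N:7][N:2]=[C:3](c3ccccc3)[CH2:4]2)cc1` holds a new five-membered ring of three carbons and two nitrogens, with the phenyl group on C3, two hydrogens on C4 and the cyano-bearing ring on C6.

Counted from the reactant at its lowest located minimum: electronic energies, gas phase, geometries from B3LYP-D3(BJ)/def2-SVP throughout. This step's barrier is 16.7 kcal/mol at B3LYP-D3(BJ)/def2-SVP and 15.7 kcal/mol at B3LYP-D3(BJ)/def2-TZVP: it moves by -1.0 kcal/mol. Its class, 100 steps computed alike, has a median of -1.2 kcal/mol for that change, with eight of ten from -1.5 kcal/mol to -0.8 kcal/mol: this step lies inside that span. A next step of this class computed alike: its barrier at B3LYP-D3(BJ)/def2-SVP plus the class's median, give or take 0.4 kcal/mol, is what to expect at B3LYP-D3(BJ)/def2-TZVP: it held in eight of ten or more of these steps. On this step itself 16.7 kcal/mol with the median added gives 15.5 kcal/mol, 0.2 kcal/mol from the 15.7 kcal/mol at B3LYP-D3(BJ)/def2-TZVP: within that allowance; with nothing added the two barriers lie 1.0 kcal/mol apart; this step is one of the 100 steps counted.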